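`CS(=O)(=O)[N:9]=[N+:2]=[N-:1].CCOC[C:3]#[CH:4]`

We have two bonds to make on this board, N9-C3 and N1-C4, and none that is drawn as breaking, in the step `CS(=O)(=O)[N:9]=[N+:2]=[N-:1].CCOC[C:3]#[CH:4]>>CCOC[c:3]1[n:9](S(C)(=O)=O)[n:2][n:1][cH:4]1`. Let us take the two partners in turn and mark their ends. The azide `CS(=O)(=O)[N:9]=[N+:2]=[N-:1]` is a chain of three nitrogens. N9 stands at one end and carries the sulfonyl group, N2 in the middle has the formal positive charge, and N1 at the other end has the formal negative charge. N2-N1 is drawn as a double bond. The alkyne `CCOC[C:3]#[CH:4]` has C3-C4 drawn as a triple bond. C3 carries the methylene group that leads to the ether oxygen, and C4 is the terminal carbon with its hydrogen.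

So the ends in play are N9 and N1 on the azide, C3 and C4 on the alkyne. The labels tell us who meets whom: N9 meets C3, and N1 meets C4. N2 gains no new partner in the drawing. Neither partner has a ring, and the product `CCOC[c:3]1[cH:4][n:1][n:2][n:9]1S(C)(=O)=O` has a five-membered ring. Going round that ring we meet C3, N9, N2, N1 and C4, so the sulfonyl group and the ether side chain stand on neighbouring ring atoms.

The step drawn here, read from left to right, is a 1,3-dipolar cycloaddition of an azide to an alkyne.

Now let us follow the path from the reactant end toward the product end, and stop wherever a question comes up. The bond orders are of Wiberg's kind, in the IAO basis and the charges are IAO charges. The setting, unless another is named: electronic energy, B3LYP-D3(BJ)/def2-SVP, the gas phase, with a barrier measured from the complex of the two partners.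

Our eyes go to N9-C3 and N1-C4. 1% into the stretch of the path in which the bonds change, the electronic energy at B3LYP-D3(BJ)/def2-SVP in the gas phase stands at 12.1 kcal/mol above the complex of the two partners; N9-C3 is 2.47 Å long (bond order 0.06), N1-C4 is 2.51 Å long (0.07).

Now to the top of the climb. How high is the barrier? The step has a barrier of 19.6 kcal/mol at B3LYP-D3(BJ)/def2-SVP in the gas phase, in electronic energy, above the complex of the two partners. Beside it we set a barrier of 23.6 kcal/mol at ωB97M-V/def2-TZVP//B3LYP-D3(BJ)/def2-SVP in the gas phase, in electronic energy, above the complex of the two partners.

Where does the transition state lie? 31% of the stretch of the path in which the bonds change lies before the transition state. And how far have the two forming bonds come there? The two forming bonds have made 23% of their change in bond order at the transition state, on average: by that measure (under 40% early, over 60% late) it is early; where it lies on the way, in per cent of the stretch, is another measure. Along the path the bonds change in one stage.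

Beyond the saddle point, we go back to N9-C3 and N1-C4. 51% into the stretch of the path in which the bonds change, the electronic energy at B3LYP-D3(BJ)/def2-SVP in the gas phase stands at 12.8 kcal/mol above the complex of the two partners; N9-C3 is 2.01 Å long (bond order 0.50), N1-C4 is 1.88 Å long (0.65). At 51% of that stretch the path is not yet at its end: the energy there lies 72.6 kcal/mol above the minimum at the product end of the path. The calculation gives a -59.8 kcal/mol reaction energy at B3LYP-D3(BJ)/def2-SVP in the gas phase, in electronic energy, between the minima at the two ends of the path.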